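`CCC[C:4]1=[CH:2][CH:6]=[CH:3]C[CH2:1]1`

A propyl chain stands on C4, right next to C1, the ring carbon that carries H1, in this step: `CCC[C:4]1=[CH:2][CH:6]=[CH:3]C[CH2:1]1>>CCC[C:4]1=[CH:1]C[CH2:3][CH:6]=[CH:2]1`. As drawn, from left to right, this step is a [1,5]-sigmatropic hydrogen shift.

The reactant is a six-membered carbon ring with two double bonds, and the propyl chain is its one substituent. C4-C2 and C6-C3 are the double bonds, and the single bond C2-C6 joins them, so C4, C2, C6 and C3 make up a diene inside the ring, with the propyl-bearing C4 at one end and C3 at the other. C4 carries no hydrogen: it has the chain and its two ring bonds. C2, C6 and C3 carry one hydrogen each. C1 is a methylene carbon, with H1 and a second hydrogen on it. The one unlabelled ring carbon, also a methylene, stands between C1 and C3, and none of its bonds changes.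

H1 is the one atom that changes its partner: the H1-C1 bond breaks and the H1-C3 bond forms. The carbon path between these two ends runs from C1 through C4, C2 and C6 to C3. Along that path C1-C4 rises to a double bond and C2-C6 rises to a double bond, while C4-C2 drops to a single bond and C6-C3 drops to a single bond.

In the product, `CCC[C:4]1=[CH:1]C[CH2:3][CH:6]=[CH:2]1`, the diene runs C1, C4, C2, C6. The propyl-bearing C4 is now an inner carbon of that diene, C1 bears one hydrogen, and C3 is a methylene carbon bearing the former H1.

Gas phase, electronic energies, barriers from the reactant at its lowest located minimum; the geometries come from B3LYP-D3(BJ)/def2-SVP. +1.4 kcal/mol: by so much this step's barrier moves from B3LYP-D3(BJ)/def2-SVP, 43.9 kcal/mol, to ωB97M-V/def2-TZVP, 45.3 kcal/mol. Among the 502 steps of its class computed alike the median move is +3.3 kcal/mol; between +0.8 kcal/mol and +4.5 kcal/mol lie eight of ten: this step lies inside that span. Add the class's median to a barrier at B3LYP-D3(BJ)/def2-SVP: in eight of ten or more of these steps the sum lay within 2.5 kcal/mol of the barrier at ωB97M-V/def2-TZVP; on a next step of the class allow for as much. This step's own sum, 47.2 kcal/mol, misses its barrier at ωB97M-V/def2-TZVP by 1.9 kcal/mol: within the allowance.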